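I start with what is drawn. The diene is `Cl[C:9]1=[CH:5]C[CH:1]=[CH:3]1`, a five-membered ring. Chlorine sits on C9, an inner carbon of the diene, next to the terminus C5. The other terminus is C1, next to C3. The second molecule is `NC(=O)[CH:6]=[CH2:8]`. Its amide group sits on C6, and C8 is the free methylene end.

Now the bonds. C5-C8 forms. C1-C6 forms. C5-C9 drops to a single bond, and C3-C1 drops to a single bond. C9-C3 rises to a double bond. C8-C6 drops to a single bond. The reacting atoms form a ring of six atoms at the transition state, which is exo and has the amide carbonyl s-cis to the reacting C8-C6 double bond. The product is `NC(=O)[C@H]1C[C@H]2C[C@@H]1C=C2Cl`.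

How high is the climb? The forecaster reasoned that the cyclic diene is already locked in its reactive geometry, so that no conformational price would be paid. It reasoned that the amide group would pull electrons from the alkene and speed the addition only mildly. The forecaster thought that joining C6 to the terminus remote from chlorine should cost a small penalty. It expected the exo approach to add a further penalty. For the reaction energy, the forecaster argued that trading two pi bonds for two sigma bonds should release a large amount of energy.

I fix my convention now: the level is ωB97M-V/def2-TZVP//B3LYP-D3(BJ)/def2-SVP in the gas phase and the energies are given in electronic energy, unless something else is named; a barrier is counted from the separated molecules. For this saddle point I get a barrier in electronic energy above the separated molecules at ωB97M-V/def2-TZVP//B3LYP-D3(BJ)/def2-SVP in the gas phase that comes to 12.0 kcal/mol. On the barrier, the blind forecast of 17.5 kcal/mol for the barrier in electronic energy above the separated molecules at ωB97M-V/def2-TZVP//B3LYP-D3(BJ)/def2-SVP in the gas phase was 5.5 kcal/mol too high. Across the whole step the calculation finds a reaction energy in electronic energy between the separate, relaxed molecules of the two sides at ωB97M-V/def2-TZVP//B3LYP-D3(BJ)/def2-SVP in the gas phase that comes to -32.0 kcal/mol. The blind forecast of -36.0 kcal/mol for the reaction energy in electronic energy between the separate, relaxed molecules of the two sides at ωB97M-V/def2-TZVP//B3LYP-D3(BJ)/def2-SVP in the gas phase was 4.0 kcal/mol too low.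

Next I vary the level alone: keeping the structures of the saddle point and of the minima on both sides as B3LYP-D3(BJ)/def2-SVP gave them, the barrier in electronic energy above the separated molecules in the gas phase is 5.8 kcal/mol at B3LYP-D3(BJ)/def2-SVP, 7.8 kcal/mol at M06-2X/6-31G(d), 9.9 kcal/mol at ωB97X-D/def2-SVP and 12.0 kcal/mol at ωB97M-V/def2-TZVP. I take the shifts one by one. Set against B3LYP-D3(BJ)/def2-SVP, M06-2X/6-31G(d)//B3LYP-D3(BJ)/def2-SVP raises the barrier, counted from the separated molecules, by 2.0 kcal/mol, both in electronic energy in the gas phase. Set against B3LYP-D3(BJ)/def2-SVP, ωB97X-D/def2-SVP//B3LYP-D3(BJ)/def2-SVP raises the barrier, counted from the separated molecules, by 4.1 kcal/mol, both in electronic energy in the gas phase.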